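Begin at the reactant end of the path, before any bond has started to change. Here is the step as drawn, with its labels: `O=[C:3]([N:8]=[N+:1]=[N-:6])[c:7]1cccc(Cc2ccccc2)c1>>[N:6]#[N:1].O=[C:3]=[N:8][c:7]1cccc(Cc2ccccc2)c1`. The step drawn here, read from left to right, is a Curtius rearrangement.

Take the left side with me, atom by atom. What do you have there? One molecule, an acyl azide. Its carbonyl carbon is C3, which has a double bond to oxygen and two further neighbours. One neighbour is C7, a carbon of a benzene ring. The other is N8, the inner nitrogen of the azide chain. N8 is joined to N1, which bears the formal positive charge, and N1 is joined to N6, the end atom, which bears the formal negative charge. The chain therefore runs C3, N8, N1, N6, and the two formal charges cancel.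

What else sits at the reacting atoms? The two ring carbons next to C7 each bear a hydrogen. The ring has one substituent, a benzyl group, meta to C7: a methylene carbon links this ring to another benzene ring. N8 and C3 bear only the atoms already named.

Now the right side, where you find two molecules. N6 and N1 have become dinitrogen, joined by a triple bond. The other product is an isocyanate: C3 keeps its oxygen and has a double bond to N8, and N8 sits on C7. The ring and its benzyl group are drawn unchanged.

Which bonds must change to get from left to right? Compare the partners of C7. On the left it is bonded to C3, and on the right to N8, so C7-N8 forms and C7-C3 breaks. The aryl group has moved from carbon to the neighbouring nitrogen. N8-N1 breaks, and this releases the N1 and N6 pair as dinitrogen. C3-N8 rises to a double bond. N1-N6 rises to a triple bond. That makes one bond formed, two broken and two changed in order, and all five changes belong to this one step.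

Energies are electronic, at B3LYP-D3(BJ)/def2-SVP in the gas phase, counted from the minimum at the reactant end of the path; how far a bond has come means the share made of its change in Wiberg bond order between the path's two ends. 40.8 kcal/mol up to the saddle point, -46.2 kcal/mol from end to end of the path. At the saddle point C7-N8 measures 2.12 Å (bond order 0.18), C7-C3 measures 1.56 Å (bond order 0.80) and N8-N1 measures 1.76 Å (bond order 0.52). At the saddle point the three forming and breaking bonds have come 34% of their way on the mean; its class, 165 steps computed alike, has a median of 35%, with eight of ten from 33% to 36%: this step lies at the lower edge of that span, within a point of its end. These steps split at their median reaction energy, -47.7 kcal/mol: the more downhill half has its saddle points at a median of 35%, the other half at 35%: within a point of each other: in this class the two halves do not part; this step is of the less downhill half. Three classes, computed alike and ordered by their median reaction energies, each with that median and, behind it, the median of how far the bonds have come at its saddle points: this step's class, 165 steps: -47.7 kcal/mol, 35%; a [3,3]-sigmatropic rearrangement of an allylic imidate to an amide (the Overman type), 90 steps: -19.1 kcal/mol, 45%; an electrocyclic ring opening of a cyclobutene, 210 steps: -9.5 kcal/mol, 45%. On a next step of this step's class allow for 2 points to either side of the class's median: eight of ten or more of its steps lie within that. On the same geometries the more reliable ωB97M-V/def2-TZVP gives this step a barrier of 31.7 kcal/mol and a reaction energy of -54.2 kcal/mol. At ωB97M-V/def2-TZVP the median reaction energy for this step's class would be about -56 kcal/mol in place of -47.7 kcal/mol.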